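`N#Cc1ccc(C[CH2:7][C:6](=O)[CH:3]=[N+:9]=[N-:1])cc1`

Anyone planning to make this compound looks at the drawing and sees a short chain with a busy end. C3 carries one hydrogen and the diazo group: N9 is bonded to C3, and N1 sits at the outer end, with a plus drawn on N9 and a minus on N1. Next to C3 stands C6, the ketone carbon with its oxygen. On the other side of C6 stands the methylene carbon C7. A second methylene joins C7 to a benzene ring, and the ring has a cyano group para to the chain. The ring and the cyano group hold none of the bonds that change.

The reaction as drawn is `N#Cc1ccc(C[CH2:7][C:6](=O)[CH:3]=[N+:9]=[N-:1])cc1>>N#Cc1ccc(C[CH2:7][CH:3]=[C:6]=O)cc1.[N:9]#[N:1]`.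

The step drawn here, read from left to right, is a Wolff rearrangement.

Reading across the arrow, C3-N9 breaks and the pair N9 and N1 leaves as a free nitrogen molecule. C7-C6 breaks and C7-C3 forms as a new bond. C6-C3 rises to a double bond, and N9-N1 rises to a triple bond. On the right, C6 holds only C3 and the oxygen, and C3 holds C7, C6 and its hydrogen. So two bonds break and one forms, all in the drawing of a single arrow.

For all that comes next, the level is B3LYP-D3(BJ)/def2-SVP in the gas phase and the energies are given in electronic energy, unless something else is named; a barrier is counted from the minimum at the reactant end of the path. The bond orders are of Wiberg's kind, in the IAO basis.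

The atoms to look at are C3, N9 and C7. 1% into the stretch of the path in which the bonds change, the electronic energy at B3LYP-D3(BJ)/def2-SVP in the gas phase stands at 16.8 kcal/mol above the minimum at the reactant end of the path; C7-C3 is 2.55 Å long (bond order 0.01), C7-C6 is 1.54 Å long (0.95), C3-N9 is 1.51 Å long (1.13).

Where does the transition state lie? The transition state lies at 40% of the stretch of the path in which the bonds change, and judged by how far the bond changes have come, the transition state is central.

What do C3-N9 and C7-C3 look like at that spot? 40% into the stretch of the path in which the bonds change, the electronic energy at B3LYP-D3(BJ)/def2-SVP in the gas phase stands at 43.9 kcal/mol above the minimum at the reactant end of the path; C7-C3 is 2.22 Å long (bond order 0.18), C7-C6 is 1.60 Å long (0.80), C3-N9 is 2.21 Å long (0.20).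

How high is this pass for someone who has to get over it? The climb comes out as a 43.9 kcal/mol barrier in electronic energy above the minimum at the reactant end of the path at B3LYP-D3(BJ)/def2-SVP in the gas phase. The second figure for it is a 33.5 kcal/mol barrier in electronic energy above the minimum at the reactant end of the path at ωB97M-V/def2-TZVP//B3LYP-D3(BJ)/def2-SVP in the gas phase.

Do the bonds change together, or one after the other? Along the path C7-C3 lags behind C3-N9, and along the path C3-N9 changes before C7-C6.

At what place on the path does each of the three bonds stand at its midway mark? C3-N9 is half changed at 18% of the stretch of the path in which the bonds change, C7-C3 is half changed at 65% of that stretch, and C7-C6 is half changed at 62% of that stretch.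

Back on the path, the atoms to look at are C7, C6 and C3 again. 50% into the stretch of the path in which the bonds change, the electronic energy at B3LYP-D3(BJ)/def2-SVP in the gas phase stands at 43.1 kcal/mol above the minimum at the reactant end of the path; C7-C3 is 2.12 Å long (bond order 0.28), C7-C6 is 1.65 Å long (0.70), C3-N9 is 2.37 Å long (0.10).

At 50% of that stretch the path is not yet at its end: the energy there lies 64.6 kcal/mol above the minimum at the product end of the path. For the step, the calculation gives a -21.5 kcal/mol reaction energy in electronic energy between the minima at the two ends of the path at B3LYP-D3(BJ)/def2-SVP in the gas phase. With the geometries unchanged, a better level, ωB97M-V/def2-TZVP, gives this step a reaction energy of -31.9 kcal/mol.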